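The forecaster could see the structures, the bonds that change, the level and the medium; every number of the calculation lay out of its sight. The drawn reaction is `C1CC12[CH:9]=[CH:7][CH:3]=[CH:6]2.COC(OC)[CH:5]=[O:1]>>COC(OC)[C@H:5]1[C@@H:9]2C3(CC3)[C@@H:6]([CH:3]=[CH:7]2)[O:1]1`. As drawn, from left to right, this step is a hetero-Diels-Alder reaction of a diene with a heterodienophile. Partner A is `[CH:7]1=[CH:9]C2([CH:6]=[CH:3]1)CC2`, which bears C3, C6, C7 and C9, and partner B is `COC([CH:5]=[O:1])OC`, which bears O1 and C5.

What can anyone read off this drawing? C9 and C6 are the two ends of the diene, and both are joined to a spiro carbon that also belongs to a three-membered ring. C5 carries the carbonyl oxygen O1 and a carbon with two methoxy groups. Two bonds form, C9-C5 and C6-O1. C5-O1 drops to a single bond, C9-C7 and C3-C6 drop to single bonds, and C7-C3 rises to a double bond. The reacting atoms form a ring of six atoms at the transition state, and the path is endo, with dimethoxymethyl as the reference group.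

The drawing leaves three things open: how hard the step is, how long the new bonds are at the saddle point, and where that saddle point lies along the way. The forecaster reasoned that an aldehyde carbonyl without an acid to activate it would be a poor dienophile. It argued that the acetal group would withdraw electrons only mildly, and it judged that the electronic demand would be weak. The forecaster reasoned that the lost carbon-oxygen double bond would be partly repaid by the new carbon-oxygen single bond. It reasoned that C5 would be the more electrophilic atom and that C9 would be nucleophilic. The forecaster expected the carbon-carbon bond to be the more advanced of the two at the saddle point. The forecaster thought that C6-O1 would trail because oxygen should be less willing to bond until the carbon end had developed. The forecaster concluded that both bonds would still be far from their final lengths and that the transition state would lie early.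

Now each of these has to be checked. For every energy that comes next, the level is ωB97X-D/def2-TZVP//B3LYP-D3(BJ)/def2-SVP in the gas phase, the energies are given in electronic energy and a barrier is counted from the separated molecules, unless something else is named. How do the two ends of the step compare? Set against each other, the two sides show a reaction energy of -8.7 kcal/mol at ωB97X-D/def2-TZVP//B3LYP-D3(BJ)/def2-SVP in the gas phase, in electronic energy, between the separate, relaxed molecules of the two sides. Does anything lie between them? The path runs in one stage.

What is the climb made of? The 22.8 kcal/mol of electronic energy to distort partner A, the 17.8 kcal/mol of electronic energy to distort partner B and the electronic interaction energy of -25.5 kcal/mol between them add up to the barrier of 15.1 kcal/mol in electronic energy above the separated molecules at B3LYP-D3(BJ)/def2-SVP in the gas phase. Then comes the barrier on which this account rests, a barrier of 20.4 kcal/mol at ωB97X-D/def2-TZVP//B3LYP-D3(BJ)/def2-SVP in the gas phase, in electronic energy, above the separated molecules. The blind forecast of 18.0 kcal/mol for the barrier in electronic energy above the separated molecules at ωB97X-D/def2-TZVP//B3LYP-D3(BJ)/def2-SVP in the gas phase proved 2.4 kcal/mol too low.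

Which frontier orbitals face each other? Partner A offers the HOMO of partner A at -5.8 eV at B3LYP-D3(BJ)/def2-SVP, and partner B offers the LUMO of partner B at -1.2 eV at B3LYP-D3(BJ)/def2-SVP. The gap from the HOMO of partner B to the LUMO of partner A at B3LYP-D3(BJ)/def2-SVP, 6.3 eV, is larger than the gap from the HOMO of partner A to the LUMO of partner B at B3LYP-D3(BJ)/def2-SVP, 4.6 eV. Does charge pass between the partners? Its meaning has to be fixed beforehand: the bond orders are of Wiberg's kind, in the IAO basis and the charges are IAO charges, at B3LYP-D3(BJ)/def2-SVP. In the calculation, partner A has given up 0.29 e of charge at the transition state, and partner B has taken up 0.29 e of charge at the transition state.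

How far apart do the reacting atoms stand? The yardstick is the product structure, with a C9-C5 distance of 1.56 Å at the product end of the path and a C6-O1 distance of 1.46 Å. The optimised saddle structure shows a C9-C5 distance of 1.91 Å at the transition state. The forecast of 2.15 Å for C9-C5 proved 0.24 Å too long. The other new bond shows a C6-O1 distance of 2.12 Å. The forecast of 2.45 Å for C6-O1 proved 0.33 Å too long.

A distance alone leaves open how much bond is there. What do the bond orders say? The saddle structure has C9-C5 with a bond order of 0.54 and C6-O1 with a bond order of 0.32. Measured against the whole path, C9-C5 has made 56% of its change in bond order, and C6-O1 has made 35% of its change in bond order. The two forming bonds have made 45% of their change in bond order on average. The blind forecast that the transition state would be early does not hold: the transition state is central.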